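Which bonds have to be made and broken in `F/[CH:4]=[CH:2]/[CH:7]=[CH2:1].Fc1ccc([CH:8]=[O:3])cc1>>Fc1ccc([C@@H:8]2[C@@H:4](F)[CH:2]=[CH:7][CH2:1][O:3]2)cc1`?

The two bonds to be made are C4-C8 and C1-O3. The step drawn here, read from left to right, is a hetero-Diels-Alder reaction of a diene with a heterodienophile. The diene is a fluorobutadiene, the chain C4, C2, C7, C1, with fluorine and one hydrogen on C4 and a methylene end at C1. The heterodienophile is para-fluorobenzaldehyde: C8 is the aldehyde carbon, bearing one hydrogen and the para-fluorophenyl ring, and O3 is its oxygen. C4-C8 joins the fluorine-bearing end of the diene to the aldehyde carbon, and C1-O3 joins the methylene end to the oxygen. What gives way is one bond of each of the three double bonds: C4-C2 drops to a single bond, C7-C1 drops to a single bond and C8-O3 drops to a single bond, while C2-C7 rises to a double bond. The product has a new six-membered ring of five carbons and one oxygen, in which C8 keeps the aryl ring and C4 keeps the fluorine as two adjacent stereocentres. At the saddle point the reacting atoms form a ring of six atoms, and the shape is exo.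

B3LYP-D3(BJ)/def2-SVP, gas phase, for energies, geometries and harmonic frequencies alike; in this class two molecules meet at the saddle point, and both barriers count from the separated molecules. Zero-point energy is what a molecule's vibrations keep at absolute zero; a barrier takes in its change from starting point to saddle point. For this step the calculation gives 22.4 kcal/mol in electronic energy and 24.2 kcal/mol with zero-point energy: its correction is +1.8 kcal/mol. Over 630 counted steps of the class: a median correction of +2.0 kcal/mol, +1.4 kcal/mol to +2.5 kcal/mol for four in five; this step's correction lies inside that range. For a further step of the class: its electronic barrier plus 2.0 kcal/mol, margin 0.6 kcal/mol: enough in at least four of five counted steps. Applied here the rule yields 24.4 kcal/mol, the calculation 24.2 kcal/mol; that leaves 0.2 kcal/mol, which is inside the margin.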